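Start with what you can read off the board. Take `C[C:6]#[N+:2][O-:3]`: a methyl group sits on C6, C6 is triple-bonded to the positively charged N2, and N2 carries O3 with its formal negative charge. Now take `CO/[CH:7]=[CH:9]/[N+](=O)[O-]`: the double bond joins C7 and C9, C7 bears a methoxy group and C9 bears a nitro group. The two reacting ends of each molecule are plainly different, and that gives you a fork. What are its two branches?

Each molecule can meet the other in two orientations, and each orientation closes a ring of five atoms. On the nitro-bearing carbon at carbon path, C6-C9 and O3-C7 form: `C[C:6]#[N+:2][O-:3].CO/[CH:7]=[CH:9]/[N+](=O)[O-]>>CO[C@H:7]1[O:3][N:2]=[C:6](C)[C@@H:9]1[N+](=O)[O-]`. Here C9 ends up bonded to C6, and C7 ends up holding both its methoxy group and O3. On the nitro-bearing carbon at oxygen path, C6-C7 and O3-C9 form: `C[C:6]#[N+:2][O-:3].CO/[CH:7]=[CH:9]/[N+](=O)[O-]>>CO[C@H:7]1[C:6](C)=[N:2][O:3][C@@H:9]1[N+](=O)[O-]`. Here C9 ends up holding both its nitro group and O3. On both branches, C7-C9 drops to a single bond and N2-C6 drops to a double bond.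

What would you predict from the drawings alone? The forecaster reasoned that the methoxy group would donate into the double bond and that the nitro group would pull from it. That should make C7 the electrophilic end of the alkene and leave C9 carbanion-like. The forecaster argued that O3 would be the nucleophilic end of the dipole and that C6 would be its electrophilic end. It reasoned that O3 adding to C7 would be the best charge match, and that C9 would then close onto C6. The forecaster thought that the other orientation would set the polarities of the two molecules against each other. It argued that this orientation should still benefit from the general ease of nitrile oxide additions to activated alkenes. The forecaster expected that the nitro-bearing carbon at carbon path would have the lower barrier, and it guessed a figure for the gap.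

Energies are given in electronic energy at ωB97M-V/def2-TZVP//B3LYP-D3(BJ)/def2-SVP in the gas phase, unless something else is named, and a barrier is counted from the separated molecules. The blind forecast that the nitro-bearing carbon at carbon path would have the lower barrier holds: the barrier in electronic energy above the separated molecules at ωB97M-V/def2-TZVP//B3LYP-D3(BJ)/def2-SVP in the gas phase on the nitro-bearing carbon at carbon path, 10.5 kcal/mol, is lower than that on the nitro-bearing carbon at oxygen path, 17.7 kcal/mol. On the size of the gap, the blind forecast of 3.0 kcal/mol for the gap by which the nitro-bearing carbon at carbon path would lie below the other, both barriers taken in electronic energy above the separated molecules at ωB97M-V/def2-TZVP//B3LYP-D3(BJ)/def2-SVP in the gas phase, came out 4.2 kcal/mol too small. Side by side, the barrier in electronic energy above the separated molecules at ωB97M-V/def2-TZVP//B3LYP-D3(BJ)/def2-SVP in the gas phase of the nitro-bearing carbon at carbon path lies 7.2 kcal/mol below that of the nitro-bearing carbon at oxygen path. The nitro-bearing carbon at carbon path is favoured over the nitro-bearing carbon at oxygen path, of the paths computed. You can score the same two transition states a second way: the barrier in electronic energy above the separated molecules at B3LYP-D3(BJ)/def2-SVP in the gas phase on the nitro-bearing carbon at oxygen path, 13.0 kcal/mol, is higher than that on the nitro-bearing carbon at carbon path, 6.1 kcal/mol.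

What about the two products? The reaction energy in electronic energy between the separate, relaxed molecules of the two sides at ωB97M-V/def2-TZVP//B3LYP-D3(BJ)/def2-SVP in the gas phase on the nitro-bearing carbon at oxygen path, -43.0 kcal/mol, is higher than that on the nitro-bearing carbon at carbon path, -47.9 kcal/mol.

Now go to the transition states themselves. The bond orders are of Wiberg's kind, in the IAO basis and the charges are IAO charges, at B3LYP-D3(BJ)/def2-SVP. Where on the path do they stand? The transition state is early in both paths. Some things are shared: the two paths are about the same in the mean share of their change in bond order that the two forming bonds have made and the charge on C6, all at the transition state. Spend your attention on what differs. How do the two forming bonds compare on each branch? At the transition state of the nitro-bearing carbon at carbon path, C6-C9 and O3-C7 are about equally far along, and at the transition state of the nitro-bearing carbon at oxygen path, O3-C9 is less advanced than C6-C7. Can you put a number on that? The synchronicity at the transition state of the nitro-bearing carbon at oxygen path, 0.71, is smaller than that at the transition state of the nitro-bearing carbon at carbon path, 0.92.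

Next, the two alkene carbons. The calculation has C7 with a charge of 0.14 e at the transition state of the nitro-bearing carbon at carbon path and C9 with a charge of -0.18 e. On the rival branch you find C7 with a charge of 0.06 e at the transition state of the nitro-bearing carbon at oxygen path and C9 with a charge of -0.14 e. That leaves the oxygen of the dipole. The charge on O3 at the transition state of the nitro-bearing carbon at carbon path, -0.36 e, is more negative than that at the transition state of the nitro-bearing carbon at oxygen path, -0.29 e.

Does the charge on O3 at the transition state go along with the barrier?

In this pair the lower barrier in electronic energy above the separated molecules at ωB97M-V/def2-TZVP//B3LYP-D3(BJ)/def2-SVP in the gas phase goes with the more negative charge on O3 at the transition state.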